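`O=[N+]([O-])c1cc[c:3]([O:7]/[CH:5]=[N:9]/c2ccccc2)cc1`

The drawing places a nitro group on the benzene ring para to C3, a phenyl group on N9 and one hydrogen on C5, which lies between O7 and N9: `O=[N+]([O-])c1cc[c:3]([O:7]/[CH:5]=[N:9]/c2ccccc2)cc1>>O=[N+]([O-])c1cc[c:3]([N:9](c2ccccc2)[CH:5]=[O:7])cc1`. The step drawn here, read from left to right, is a Chapman rearrangement.

The two molecules are isomers. The one on the left is an aryl formimidate. Its oxygen O7 has two single bonds, one to the ring carbon C3 and one to C5, and C5 carries a double bond to N9. In this molecule N9 has two neighbours, C5 and a carbon of its phenyl group, while C3 is flanked by two ring carbons and has O7 as its third neighbour. The formal charges of the drawing lie within the nitro group, on its nitrogen and on one of its oxygens, and none stands on C3, O7, C5 or N9. The molecule on the right is a formamide. N9 there has three single bonds, to C3, to C5 and to its phenyl group, and the two benzene rings share this one nitrogen. C5 is a formyl carbon, bonded to its hydrogen and to N9, and O7 is a carbonyl oxygen with C5 as its sole neighbour. The atoms C3, O7, C5 and N9 form a chain on the left, and the new bond C3-N9 joins its two ends. C3-O7 is gone on the right: C3 passes from O7 to N9. O7-C5 rises to a double bond, and C5-N9 drops to a single bond.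

The geometries come from B3LYP-D3(BJ)/def2-SVP and stay the same at both levels; reaction energies are differences between the reactant and the product, each at its lowest located minimum; all energies are electronic energies in the gas phase. The reaction energy of this step is -14.7 kcal/mol at B3LYP/def2-SVP, -18.0 kcal/mol at B3LYP-D3(BJ)/def2-SVP; the shift is -3.3 kcal/mol. For this class (151 counted steps), the median shift is -2.4 kcal/mol, with eight of ten between -3.4 kcal/mol and -1.7 kcal/mol; among those counted, this step lies inside that span. For a further step in this class, the estimate of the reaction energy at B3LYP-D3(BJ)/def2-SVP is the value at B3LYP/def2-SVP less 2.4 kcal/mol, with a margin of 1.0 kcal/mol, as far as that span reaches from the median; what the margin covers is the shift's spread among the counted steps, not the error of either level. This step by the rule: -14.7 kcal/mol less 2.4 kcal/mol comes to -17.1 kcal/mol, against -18.0 kcal/mol at B3LYP-D3(BJ)/def2-SVP, 0.9 kcal/mol away, inside the margin.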